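`FC(F)[C:2]#[N+:7][S-:9].CO[C:8]1=[CH:5]CCC1=O`

The bonds to make are C2-C5 and S9-C8, and no bond breaks outright: `FC(F)[C:2]#[N+:7][S-:9].CO[C:8]1=[CH:5]CCC1=O>>CO[C@@:8]12C(=O)CC[C@@H:5]1[C:2](C(F)F)=[N:7][S:9]2`. The step drawn here, read from left to right, is a 1,3-dipolar cycloaddition of a nitrile sulfide to an alkene. The nitrile sulfide `FC(F)[C:2]#[N+:7][S-:9]` is a chain of three atoms, C2, N7 and S9. C2 is triple-bonded to N7 and carries a difluoromethyl group, whose carbon holds one hydrogen and two fluorines. N7 bears the formal positive charge and S9 the formal negative charge, and S9 has no other neighbour. The two ends of the chain, C2 and S9, are therefore the atoms that take the new bonds.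

The alkene `CO[C:8]1=[CH:5]CCC1=O` is a ketone in a five-membered ring. Its double bond is C5-C8, inside that ring. C8 carries a methoxy group and is bonded directly to the ketone carbon. C5 carries one hydrogen and is bonded to a ring methylene, and a second methylene links that one to the ketone carbon.

The pairing as drawn is C2 with C5 and S9 with C8. C2-N7 drops to a double bond, and C5-C8 drops to a single bond.

What is new in the product is a second five-membered ring, with sulfur and nitrogen side by side, fused to the original ring. C8 now bears the methoxy group, S9, the ketone carbon and C5. C5 bears its hydrogen, C2, C8 and the methylene. N7 and S9 carry no formal charge, and C5 and C8 are stereocentres as drawn.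

Gas phase, electronic energies, barriers from the complex of the two partners; the geometries come from B3LYP-D3(BJ)/def2-SVP. A complex of the two molecules lies 8.3 kcal/mol below them at B3LYP-D3(BJ)/def2-SVP, and the saddle point 5.2 kcal/mol below them: counted from the separated molecules the barrier would be negative, so the barriers here count from the complex. The depth of the complex is no sharp number here: in a double-zeta basis close partners borrow each other's basis functions, and that lowers both the complex and the transition state by a few kcal/mol against the separated molecules. The barrier of this step: 3.1 kcal/mol at B3LYP-D3(BJ)/def2-SVP; 4.3 kcal/mol at B3LYP-D3(BJ)/def2-TZVP; the move, +1.2 kcal/mol. Its class, 667 steps computed alike, has a median of +0.7 kcal/mol for that change, with eight of ten from +0.1 kcal/mol to +1.1 kcal/mol: this step lies over the upper end of that span. In eight of ten or more of these steps the class's median, added to the barrier at B3LYP-D3(BJ)/def2-SVP, gave the barrier at B3LYP-D3(BJ)/def2-TZVP to within 0.6 kcal/mol: on a next step of the class computed alike allow for that much. For this step the sum is 3.8 kcal/mol and the barrier at B3LYP-D3(BJ)/def2-TZVP 4.3 kcal/mol: 0.5 kcal/mol apart, within the allowance; that allowance is the span's longer side: a step can lie beyond the nearer end of the span and within the allowance; taken as it is, the barrier at B3LYP-D3(BJ)/def2-SVP misses that at B3LYP-D3(BJ)/def2-TZVP by 1.2 kcal/mol; this step is one of the 667 steps counted.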